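`[cH:2]1ccc[c:8]([O:7]CC(N(C)C)=O)[c:6]1-[c:10]1[cH:5]sc2[n:4]1[n:3]c(Cc1ccc(cc1)OC)c(=O)n2`

We start at the board with the atoms that flank C10-C6, the bond joining the five-membered sulfur ring to the benzene ring: `[cH:2]1ccc[c:8]([O:7]CC(N(C)C)=O)[c:6]1-[c:10]1[cH:5]sc2[n:4]1[n:3]c(Cc1ccc(cc1)OC)c(=O)n2`

Next to the axis, N4 belongs to a fused ring, C5 bears a hydrogen, C8 bears an ether oxygen and C2 bears a hydrogen. O7 carries a chain that ends in a dimethyl amide, and N3, bonded to N4, sits in the six-membered ring fused to the sulfur ring. No bond forms or breaks: this is a biaryl-type turn through the plane. Going through the plane brings N4 past C2 and C5 past C8. Only this passage was computed, not the one that brings N4 past C8. Before any result, we write down what a forecaster made of this drawing, and we note where the numbers on the board come from. A neural network potential named OrbMol v2 produced both energies and geometries.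

The forecaster looked at the flat form and saw the kindest pairings available: H5 lay beside O7 in a mild, perhaps slightly attractive contact, and H2 pointed towards N3, whose in-plane lone pair could accept it. The forecaster reasoned that the exterior angles of the five-membered ring splayed these groups apart and that no heavy atom ran directly into another, which argued for a small barrier. Some cost remained, it judged, in the tight contact between H2 and N3 and in the lone pairs of the ether oxygen sitting near the C5 edge. It also suspected that the flexible amide arm folded over the electron-poor fused ring in the twisted minimum, an attraction that flattening would weaken, though the arm could partly relax. Conjugation across the bond seemed to pay some energy back in the flat form, offsetting the strain. The forecaster therefore settled on a small barrier and a clearly twisted start, because the ether and the peri-like N3 together prevented coplanarity without forcing perpendicularity.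

Now we go to the calculation and take the energies first, leaving the geometry for afterwards. The potential was built to copy ωB97M-V in def2-TZVPD. With that in hand, we fix the reference for the profile. The measure is gas-phase electronic energy, from the starting form. Walking along the path, we find a 6.2 kcal/mol barrier. The barrier is that of one starting conformer. We hold that beside the forecast. The guess for the barrier, 4.2 kcal/mol, turned out 2.0 kcal/mol too low. We walk on down the far side. The second minimum sits 3.4 kcal/mol above the first, and the profile gives a return barrier of 2.8 kcal/mol.

Now we look at the shape along the same path. The angle between the two ring planes goes from about 60° before the turn to 4° in the transition structure and to about 50° after the turn. On the twist at the start the forecaster named 50°, which is about 10° too narrow. We check the framework of the motion next. The torsion N4-C10-C6-C8 is -176° at the saddle. C10-C6 is 1.48 Å before the turn, 1.49 Å in the transition state and 1.48 Å after the turn. The angle C10-C6-C2 passes from 121° through 123° in the transition state to 121°. Last, we circle the contacts that the turn brings together on the board. Where C5 passes C8, H5···O7 closes to 2.04 Å in the transition structure. At the transition state, where N4 meets C2, N3···H2 is down to 2.08 Å.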